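In `N#Cc1ccc([N:1]2[CH2:6][CH2:5][C:9]2=O)cc1>>N#Cc1ccc([N:1]=[C:9]=O)cc1.[CH2:6]=[CH2:5]`, a phenyl ring carrying a cyano group para to the ring nitrogen sits on N1, a carbonyl oxygen sits on C9, and C5 and C6 are methylene carbons, each bearing two hydrogens. As drawn, from left to right, this step is a [2+2] cycloreversion of a beta-lactam to an alkene and an isocyanate. The reactant `N#Cc1ccc([N:1]2[CH2:6][CH2:5][C:9]2=O)cc1` is a four-membered cyclic amide whose ring runs from N1 through C6, C5 and C9 and back to N1, with the carbonyl carbon C9 bonded directly to N1 and C5 standing next to that carbonyl. Two ring bonds break, C5-C9 and C6-N1, and these two lie across the ring from each other. The alkene `[CH2:6]=[CH2:5]` is ethene, in which C5-C6 rises to a double bond between the two methylene carbons. The isocyanate is `N#Cc1ccc([N:1]=[C:9]=O)cc1`, in which N1-C9 rises to a double bond: C9 now bears two double bonds, one to N1 and one to its oxygen, and N1 bears only C9 and the cyanophenyl group. The geometries come from B3LYP-D3(BJ)/def2-SVP; the barriers, electronic energies in the gas phase, count from the reactant at its lowest located minimum. From B3LYP-D3(BJ)/def2-SVP to B3LYP-D3(BJ)/def2-TZVP this step's barrier goes from 57.9 kcal/mol to 52.9 kcal/mol: by -5.0 kcal/mol. The class's own record, 43 steps computed alike: a median move of -4.8 kcal/mol, eight of ten from -5.3 kcal/mol to -4.2 kcal/mol: this step lies inside that span. What carries over to a next step computed alike is the barrier at B3LYP-D3(BJ)/def2-SVP plus the class's median, with an allowance of 0.6 kcal/mol, as an estimate of the barrier at B3LYP-D3(BJ)/def2-TZVP: the sum lay that near in eight of ten or more of the steps counted. If nothing is added, this step's barrier at B3LYP-D3(BJ)/def2-SVP is 5.0 kcal/mol off the one at B3LYP-D3(BJ)/def2-TZVP; adding the median gives 53.1 kcal/mol and leaves 0.2 kcal/mol: within the allowance. This step is itself among the 43 steps counted.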